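`c1c(N2CCN(C)CC2)cc(c(OC)c1)Nc1[n:1][n:8]2[c:10](-[c:7]3[c:11]([N:9](S(=O)(C)=O)[CH3:5])ccc[cH:3]3)[cH:6]cc2cn1`

Start with the bond C7-C10, which ties a benzene ring to the five-membered ring of a fused pair of rings.

`c1c(N2CCN(C)CC2)cc(c(OC)c1)Nc1[n:1][n:8]2[c:10](-[c:7]3[c:11]([N:9](S(=O)(C)=O)[CH3:5])ccc[cH:3]3)[cH:6]cc2cn1`

The motion is a rotation about the bond that joins two aromatic rings, by way of the flat form. Of the four atoms beside the axis, N8 belongs to a fused ring, C6 bears a hydrogen, C11 bears a nitrogen substituent and C3 bears a hydrogen. A neural network potential named OrbMol v2 gave both geometries and energies. Which way round does the benzene ring pass? Going through the plane brings C11 past C6 and C3 past N8.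

A forecaster studied this drawing alone. The forecaster saw C3 with H3 as the small side of the benzene ring and C11 with N9 as the crowded side, and judged that the wide outer angles of the five-membered ring splayed its neighbours apart, leaving crowding milder than between two six-membered rings. In the flat form, the forecaster reasoned, N9 pressed against H6 while H3 sat near N8 and N1, a mild contact that might even attract, and this looked the easier passage, as the bulky group met only a hydrogen. The forecaster took N9 to stay roughly perpendicular to its benzene ring, with C5 and the sulfonyl group above and below the plane, presenting a narrow edge to H6. Further relief was expected from outward bending and from wider angles at C7 and C10, and some conjugation regained across the bond was thought to repay part of the cost. On those grounds the forecaster settled on a moderate barrier and a start turned well out of the plane.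

Now the calculation. The potential was fitted to ωB97M-V/def2-TZVPD. How far does the ring turn? At the transition state the angle between the two ring planes comes to 1°; it is about 50° at the start and about 45° at the end. For the twist at the start the guess was 56°, about 6° too wide. At the saddle point the dihedral angle C11-C7-C10-N8 comes to 178°. How tight do the two edges get? At the saddle point, where C11 meets C6, N9···H6 is down to 2.29 Å. On the edge where C3 faces N8, the closest contact at the saddle point is H3···N1 at 2.08 Å. What about the frame around the axis? The angle C7-C10-N8 reads 125° at the transition state, against 123° at the start and 123° at the end. C7-C10 is 1.47 Å at the start, 1.48 Å in the transition structure and 1.47 Å at the end. And the sulfonamide group? C11-N9 turns as well on the way. What does the passage cost? Values are gas-phase electronic energy, counted from the starting minimum. The path crosses a saddle point 3.9 kcal/mol above the start. One initial conformer lies behind the barrier. How did the forecast fare? The forecast of 6.5 kcal/mol for the barrier lay 2.6 kcal/mol too high. Do the two minima differ? End minus start is 0.3 kcal/mol, too little to call one the lower. What remains open? The passage with C11 facing N8 was not computed.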